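`CO[C:2]([CH:8]=[CH2:3])=[CH2:7].O=C1OC[CH:5]=[CH:4]1`

Notes to self on this cycloaddition. Bonds to make: C3-C5 forms and C7-C4 forms. No bond of the drawn structures is lost outright; the rest is reshuffling of double bonds. C3-C8 drops to a single bond, C2-C7 drops to a single bond, C5-C4 drops to a single bond, and C8-C2 rises to a double bond.

The players: the diene `CO[C:2]([CH:8]=[CH2:3])=[CH2:7]` carries a methoxy group on C2, with C3 and C7 as its two methylene ends. The other molecule is `O=C1OC[CH:5]=[CH:4]1`, a five-membered ring holding an ester group, where C4 sits next to the carbonyl carbon and C5 next to the ring methylene. The product is `CO[C:2]1=[CH:8][CH2:3][C@H:5]2COC(=O)[C@H:4]2[CH2:7]1`: a new six-membered carbocycle joined to the old ring along C5-C4, with the methoxy group still on C2. In the calculation, the reacting atoms form a ring of six atoms at the saddle point, and the approach is exo.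

Bookkeeping on how the numbers were made: the saddle point and the minima on both sides were optimised at B3LYP-D3(BJ)/def2-SVP, and every other level named below is a single point on those structures. For the conventions, the level is B3LYP-D3(BJ)/def2-SVP in the gas phase and the energies are given in electronic energy, unless something else is named; a barrier is counted from the separated molecules.

Questions to carry along: how high is the barrier at the geometry's own level? What does each of the other levels make of it? How much energy does the step release at each?

Barriers, all four side by side: keeping the structures of the saddle point and of the minima on both sides as B3LYP-D3(BJ)/def2-SVP gave them, the barrier in electronic energy above the separated molecules in the gas phase is 16.0 kcal/mol at B3LYP-D3(BJ)/def2-SVP, 18.5 kcal/mol at M06-2X/6-31G(d), 16.9 kcal/mol at PBE0-D3(BJ)/def2-TZVP and 23.7 kcal/mol at ωB97X-D/def2-TZVP.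

Now the reaction energies, same order of levels. At the geometry's own level the computed value is a reaction energy in electronic energy between the separate, relaxed molecules of the two sides at B3LYP-D3(BJ)/def2-SVP in the gas phase that comes to -44.3 kcal/mol. Next comes a reaction energy in electronic energy between the separate, relaxed molecules of the two sides at M06-2X/6-31G(d)//B3LYP-D3(BJ)/def2-SVP in the gas phase that comes to -48.9 kcal/mol. Then there is a reaction energy in electronic energy between the separate, relaxed molecules of the two sides at PBE0-D3(BJ)/def2-TZVP//B3LYP-D3(BJ)/def2-SVP in the gas phase that comes to -46.9 kcal/mol. The fourth entry is a reaction energy in electronic energy between the separate, relaxed molecules of the two sides at ωB97X-D/def2-TZVP//B3LYP-D3(BJ)/def2-SVP in the gas phase that comes to -43.6 kcal/mol.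

Finally the shifts of the barrier against the geometry's own level, one level after another. Going from B3LYP-D3(BJ)/def2-SVP to M06-2X/6-31G(d)//B3LYP-D3(BJ)/def2-SVP, in electronic energy in the gas phase, raises the barrier, counted from the separated molecules, by 2.5 kcal/mol. Going from B3LYP-D3(BJ)/def2-SVP to PBE0-D3(BJ)/def2-TZVP//B3LYP-D3(BJ)/def2-SVP, in electronic energy in the gas phase, moves the barrier, counted from the separated molecules, by 0.9 kcal/mol, which counts as about the same. Going from B3LYP-D3(BJ)/def2-SVP to ωB97X-D/def2-TZVP//B3LYP-D3(BJ)/def2-SVP, in electronic energy in the gas phase, raises the barrier, counted from the separated molecules, by 7.7 kcal/mol.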